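Notes to self on a matched pair of rearrangements. The methoxy member is `CO[C:7]([CH2:1][O:2][CH:5]=[CH2:3])=[CH2:9]>>CO[C:7](=[CH2:1])[CH2:9][CH2:3][CH:5]=[O:2]` and the cyano member is `N#C[C:7]([CH2:1][O:2][CH:5]=[CH2:3])=[CH2:9]>>N#C[C:7](=[CH2:1])[CH2:9][CH2:3][CH:5]=[O:2]`. Both start from an ether in which O2 joins the methylene C1 to the vinyl carbon C5. In the drawn structures C3-C9 forms and O2-C1 breaks, and the six reacting atoms make a ring at the transition state, given as a boat for both members. The only thing swapped is the group on C7. C7 itself takes part in neither of those two bonds. It is bonded to C1 on one side and to C9 on the other, so the group stands one atom away from the end of each of them.

Open questions for later: how high is each barrier, how far has each of the two bonds come at the saddle point, how evenly do they change, and where does the step end?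

Convention before any number: energies are given in electronic energy at M06-2X/def2-TZVP//B3LYP-D3(BJ)/def2-SVP in the gas phase, unless something else is named, and a barrier is counted from the reactant at its lowest located minimum. At this level of theory, going from the methoxy member to the cyano member lowers the barrier by 4.9 kcal/mol, from 41.5 kcal/mol to 36.6 kcal/mol. At the level of the geometries, the barrier at B3LYP-D3(BJ)/def2-SVP for the cyano member, 31.0 kcal/mol, is lower than that for the methoxy member, 34.4 kcal/mol.

Now the transition states; the bond orders are of Wiberg's kind, in the IAO basis, at B3LYP-D3(BJ)/def2-SVP. C9 is one end of the new bond and a neighbour of C7. How far has C3-C9 come? The calculation gives that the share of its change in bond order that C3-C9 has made at the transition state of the methoxy member, 28%, is smaller than that at the transition state of the cyano member, 39%. C1 is the other neighbour of C7. For the ether bond the calculation gives that the share of its change in bond order that O2-C1 has made at the transition state of the cyano member, 48%, is smaller than that at the transition state of the methoxy member, 54%. Within one member, the bond orders say that at the transition state of the methoxy member, C3-C9 is less advanced than O2-C1. Averaged over the two bonds, the calculation gives that the mean share of their change in bond order that the two forming and breaking bonds have made at the transition state of the methoxy member, 41%, and that at the transition state of the cyano member, 44%, are about the same, and the transition state is central in both members. How evenly do the bonds change? By this model, the synchronicity at the transition state of the methoxy member, 0.68, is smaller than that at the transition state of the cyano member, 0.90. Where does the step end? At this level, the reaction energy in electronic energy between the separate, relaxed molecules of the two sides at M06-2X/def2-TZVP//B3LYP-D3(BJ)/def2-SVP in the gas phase for the methoxy member, -16.5 kcal/mol, and that for the cyano member, -16.1 kcal/mol, are about the same.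

What comes with the lower barrier in this pair, bond by bond?

In this pair the lower barrier at M06-2X/def2-TZVP goes with the larger share of its change in bond order that C3-C9 has made at the transition state.

In this pair the lower barrier goes with the smaller share of its change in bond order that O2-C1 has made at the transition state.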